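The drawing to start from: `COC(=O)c1cc[c:7]([N+:3]#[C-:8])cc1>>COC(=O)c1cc[c:7]([C:8]#[N:3])cc1`. The step drawn here, read from left to right, is a rearrangement of an isocyanide to a nitrile. On the left, the group on the ring carbon C7 is the isocyanide group: C7 is bonded to N3, N3 is joined to C8 by a triple bond, and C8 is the end atom of the group, with nothing else attached to it. As drawn, N3 carries a formal positive charge and C8 a formal negative charge. C7 is one of the six carbons of a benzene ring, and each of its two ring neighbours carries a hydrogen. Straight across the ring from C7 stands a methyl ester group, attached through its carbonyl carbon. That ester group is the one other substituent on the ring, and the four remaining ring positions all carry hydrogen.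

Two bonds change in this step, and they involve three labelled atoms. C7-C8 forms and C7-N3 breaks. The triple bond between N3 and C8 is drawn on both sides of the arrow. What is new in the product is a cyano group on the ring: C7 now bears C8, N3 is the end atom, and the formal charges are gone. The ester group, its methyl and the four ring hydrogens are drawn the same on both sides, and the two molecules are made of the same atoms.

The geometries come from B3LYP-D3(BJ)/def2-SVP; the barriers, electronic energies in the gas phase, count from the reactant at its lowest located minimum. Between B3LYP/def2-SVP and B3LYP-D3(BJ)/def2-SVP this step's barrier moves by +0.2 kcal/mol: from 42.2 kcal/mol to 42.4 kcal/mol. For that change the class's median is +0.2 kcal/mol over 192 steps computed alike; eight of ten lie between -0.1 kcal/mol and +0.4 kcal/mol; this step lies inside that span. A small median move, +0.2 kcal/mol: on a next step of this class computed alike allow for 0.3 kcal/mol around the barrier at B3LYP/def2-SVP with the median added: so near the sum came to the barrier at B3LYP-D3(BJ)/def2-SVP in eight of ten or more of these steps. Held against this step: the sum, 42.4 kcal/mol, lies 0.0 kcal/mol from the barrier at B3LYP-D3(BJ)/def2-SVP, 42.4 kcal/mol: inside the allowance.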